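On and next to the reacting atoms of `CCC[C@:2]1(c2ccccc2)[CH2:1][C:7](=O)[O:5]1>>CCC[C:2](c1ccccc1)=[O:5].O=[C:7]=[CH2:1]` sit a propyl chain, a phenyl ring, a methylene group and a lactone carbonyl. The step drawn here, read from left to right, is a [2+2] cycloreversion of a beta-lactone to a ketene and a carbonyl compound.

What is the reactant? It is a beta-lactone, a ring of four atoms. The ring runs from C2 to C1, from C1 to C7, from C7 to O5, and from O5 back to C2.

What sits at each ring atom? C2 is a quaternary carbon: beside its two ring bonds it bears the propyl chain, an unbranched run of three carbons, and the phenyl ring. These four different neighbours make C2 the one stereocentre of the molecule. C1 is a methylene carbon with two hydrogens and no other substituent. C7 is the carbonyl carbon of the lactone, and its exocyclic oxygen carries no label and keeps its double bond through the step. O5 is the ring oxygen, joined to C2 and C7.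

Which bonds change? Two ring bonds break, and they stand opposite each other in the ring: C1-C2 and O5-C7. Each of the other two ring bonds gains an order: C1-C7 rises to a double bond, and C2-O5 rises to a double bond.

What comes out? One molecule becomes two, and the ring is gone. In the ketone `CCC[C:2](=[O:5])c1ccccc1`, C2 is now a carbonyl carbon and no longer a stereocentre. In the ketene `[CH2:1]=[C:7]=O`, C7 bears two double bonds.

Geometries from B3LYP-D3(BJ)/def2-SVP; on them electronic energies in the gas phase, barriers from the reactant at its lowest located minimum. 52.9 kcal/mol at M06-2X/def2-TZVP, 54.5 kcal/mol at ωB97M-V/def2-TZVP: this step's barrier moves by +1.6 kcal/mol between the two. For that change the class's median is +0.7 kcal/mol over 161 steps computed alike; eight of ten lie between +0.1 kcal/mol and +1.6 kcal/mol; this step lies at the upper edge of that span. A next step of this class computed alike: its barrier at M06-2X/def2-TZVP plus the class's median, give or take 0.9 kcal/mol, is what to expect at ωB97M-V/def2-TZVP: it held in eight of ten or more of these steps. Held against this step: the sum, 53.6 kcal/mol, lies 0.9 kcal/mol from the barrier at ωB97M-V/def2-TZVP, 54.5 kcal/mol: inside the allowance.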